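`COc1ccc([SiH2:1][C:6](C)=[O:8])cc1`

What is the barrier of the step below, and which different numbers can be quoted for its one saddle point? Si1 carries two hydrogens and an aryl ring with a methoxy group para to silicon. Its other neighbour is C6, a carbonyl carbon with a methyl group and a double bond to O8. The reaction as drawn is `COc1ccc([SiH2:1][C:6](C)=[O:8])cc1>>COc1ccc([SiH2:1][O:8][C:6]C)cc1`. Here the bond Si1-O8 forms and the bond Si1-C6 breaks, while C6-O8 drops to a single bond. C6 ends up with two neighbours, its methyl group and O8. The aryl ring and the two hydrogens stay on Si1. As drawn, from left to right, this step is a 1,2-shift of silicon from carbon to oxygen in an acylsilane.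

Two things are open. How high is the saddle point above the reactant? How far does that figure move with the kind of energy quoted, and with the point from which the count starts?

A convention comes first: what follows is electronic energy at ωB97M-V/def2-TZVP on geometries from B3LYP-D3(BJ)/def2-SVP in the gas phase wherever nothing else is named, with each barrier counted from the reactant at its lowest located minimum. The climb to the saddle point comes out as a 27.5 kcal/mol barrier in electronic energy above the reactant at its lowest located minimum at ωB97M-V/def2-TZVP//B3LYP-D3(BJ)/def2-SVP in the gas phase. Next along the ladder of energies stands a 26.8 kcal/mol barrier in electronic energy with zero-point energy above the reactant at its lowest located minimum at ωB97M-V/def2-TZVP//B3LYP-D3(BJ)/def2-SVP in the gas phase. The ladder continues with a 26.3 kcal/mol barrier in enthalpy above the reactant at its lowest located minimum at ωB97M-V/def2-TZVP//B3LYP-D3(BJ)/def2-SVP in the gas phase. Its next rung is a 27.8 kcal/mol barrier in free energy (harmonic, 1 atm) above the reactant at its lowest located minimum at ωB97M-V/def2-TZVP//B3LYP-D3(BJ)/def2-SVP in the gas phase. Another treatment of the low modes brings a 27.3 kcal/mol barrier in free energy (low modes after Grimme, 1 atm) above the reactant at its lowest located minimum at ωB97M-V/def2-TZVP//B3LYP-D3(BJ)/def2-SVP in the gas phase.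

A standard state fixes the concentration of a dissolved species, or the pressure of a gas, at which its free energy is quoted. Changing the standard state brings a 27.8 kcal/mol barrier in free energy (harmonic, 1 M) above the reactant at its lowest located minimum at ωB97M-V/def2-TZVP//B3LYP-D3(BJ)/def2-SVP in the gas phase. The other treatment of the low modes, on the same footing, brings a 27.3 kcal/mol barrier in free energy (low modes after Grimme, 1 M) above the reactant at its lowest located minimum at ωB97M-V/def2-TZVP//B3LYP-D3(BJ)/def2-SVP in the gas phase. The same passage can be followed as a shift as well. Going from electronic energy to enthalpy at B3LYP-D3(BJ)/def2-SVP in the gas phase lowers the barrier, counted from the reactant at its lowest located minimum, by 1.2 kcal/mol. Going from electronic energy to free energy (harmonic, 1 M) at B3LYP-D3(BJ)/def2-SVP in the gas phase moves the barrier, counted from the reactant at its lowest located minimum, by 0.3 kcal/mol, which counts as about the same.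

From where is the barrier counted? One molecule reacts here, so no separated partners come into it. The minimum at the reactant end of the path is a starting point of its own, and from it the calculation has a 27.4 kcal/mol barrier in electronic energy above the minimum at the reactant end of the path at ωB97M-V/def2-TZVP//B3LYP-D3(BJ)/def2-SVP in the gas phase.

Where does the step lead? The path has a reaction energy in electronic energy between the minima at the two ends of the path at B3LYP-D3(BJ)/def2-SVP in the gas phase that comes to 31.7 kcal/mol. The path has a reaction energy in electronic energy between the minima at the two ends of the path at ωB97M-V/def2-TZVP//B3LYP-D3(BJ)/def2-SVP in the gas phase that comes to 25.7 kcal/mol.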